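In `C[C:2](C)=[NH:9].CC(C)[CH:1]([OH:5])[CH3:8]>>CC(C)[CH:1]=[O:5].C[C:2](C)([NH2:9])[CH3:8]` the bonds to make are C2-C8 and N9-H5, and the bonds to break are C8-C1 and H5-O5. As a synthetic chemist I read that as a double handover: the alcohol passes its methyl carbon C8 from C1 across to C2 of the imine, and its hydroxyl hydrogen H5 from O5 across to N9. C1-O5 rises to a double bond, which leaves the aldehyde `CC(C)[CH:1]=[O:5]`. C2-N9 drops to a single bond, which leaves the amine `C[C:2](C)([CH3:8])[NH2:9]`. The isopropyl group and the hydrogen on C1 stay attached, and the two methyl groups on C2 stay attached as well.

The saddle point comes from an optimisation at B3LYP-D3(BJ)/def2-SVP, and in the optimised structure the reacting atoms form a ring of six atoms. The minima on both sides come from that same level. Every other level named here is a single point on those structures.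

Before I plan around this step, I have two questions. How high is the barrier at the level of the geometry? And how far does that number differ at the other levels? What follows is electronic energy at B3LYP-D3(BJ)/def2-SVP in the gas phase wherever nothing else is named, with each barrier counted from the separated molecules. For the step as optimised, the calculation has a barrier of 53.2 kcal/mol in electronic energy above the separated molecules at B3LYP-D3(BJ)/def2-SVP in the gas phase. The balance between the two sides of the equation comes to a -4.4 kcal/mol reaction energy in electronic energy between the separate, relaxed molecules of the two sides at B3LYP-D3(BJ)/def2-SVP in the gas phase.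

One term of that level is the next thing to ask about. At B3LYP-D3(BJ)/def2-SVP, in electronic energy, the D3(BJ) dispersion term lowers the barrier, counted from the separated molecules, by 8.5 kcal/mol. Leaving the term off brings a barrier of 61.8 kcal/mol in electronic energy above the separated molecules at B3LYP/def2-SVP//B3LYP-D3(BJ)/def2-SVP in the gas phase. The two sides of the equation then stand at a -4.1 kcal/mol reaction energy in electronic energy between the separate, relaxed molecules of the two sides at B3LYP/def2-SVP//B3LYP-D3(BJ)/def2-SVP in the gas phase.

Two further levels remain, each a single point on the same structures. The first of them is M06-2X/def2-TZVP, and the step there comes out with a barrier of 64.2 kcal/mol in electronic energy above the separated molecules at M06-2X/def2-TZVP//B3LYP-D3(BJ)/def2-SVP in the gas phase. For the overall balance it has a -2.8 kcal/mol reaction energy in electronic energy between the separate, relaxed molecules of the two sides at M06-2X/def2-TZVP//B3LYP-D3(BJ)/def2-SVP in the gas phase. In electronic energy in the gas phase, the change from B3LYP-D3(BJ)/def2-SVP to M06-2X/def2-TZVP//B3LYP-D3(BJ)/def2-SVP raises the barrier, counted from the separated molecules, by 11.0 kcal/mol.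

The last is ωB97M-V/def2-TZVP, where the calculation has a barrier of 63.8 kcal/mol in electronic energy above the separated molecules at ωB97M-V/def2-TZVP//B3LYP-D3(BJ)/def2-SVP in the gas phase. Its overall balance is a -3.8 kcal/mol reaction energy in electronic energy between the separate, relaxed molecules of the two sides at ωB97M-V/def2-TZVP//B3LYP-D3(BJ)/def2-SVP in the gas phase. In electronic energy in the gas phase, the change from B3LYP-D3(BJ)/def2-SVP to ωB97M-V/def2-TZVP//B3LYP-D3(BJ)/def2-SVP raises the barrier, counted from the separated molecules, by 10.6 kcal/mol.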